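What can be read off the drawings alone? The alkene `[CH2:4]=[CH:7]C` has a methylene end, C4, and an inner carbon C7 that bears a methyl group. The amide `C[CH2:1][N:2](C)[CH:9]=O` has a nitrogen N2 with three neighbours: a methyl group, the formyl carbon C9, and C1, which carries a methyl group and the hydrogen H1. The products are the imine `C/[CH:1]=[N:2]\C` and the branched aldehyde `C[CH:7]([CH3:4])[CH:9]=O`. To get there, C4-H1 forms and C7-C9 forms, while H1-C1 breaks and C9-N2 breaks. In the drawings C1-N2 rises to a double bond and C7-C4 drops to a single bond. The reacting atoms form a ring of six atoms at the transition state.

What would one guess with no number at hand? The forecaster reasoned that C9-N2 is an amide bond whose stabilisation by the nitrogen lone pair would be given up entirely in the imine. It also reasoned that the new carbon-carbon bond would have to be made at the methyl-bearing end of the alkene, with no catalyst and no polar or radical route to help. A costly climb was therefore expected. The forecaster thought the step would run against the energy overall, so the transition state should come late. The light hydrogen was expected to move ahead of the heavy atoms, with C9-N2 expected to give way at the end. The forecaster pictured a single transition state, and it expected no hidden intermediate on the way.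

Before any of this can be tested, two conventions have to be known. On energies, what follows is electronic energy at B3LYP-D3(BJ)/def2-SVP in the gas phase wherever nothing else is named, with each barrier counted from the complex of the two partners. On the bonds, by bond order is meant the Wiberg bond order in the IAO basis, by charge the IAO charge.

Where do the atoms stand at the reactant end of the stretch? The things to look at are the distance from H1 to C4 and the amide bond: 2% into the stretch of the path in which the bonds change, the electronic energy at B3LYP-D3(BJ)/def2-SVP in the gas phase stands at 19.5 kcal/mol above the complex of the two partners; C4-H1 is 1.81 Å long (bond order 0.07), C7-C9 is 2.45 Å long (0.05), H1-C1 is 1.11 Å long (0.86), C9-N2 is 1.37 Å long (1.21).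

How high is the top? At the geometry's own level the calculation gives a barrier of 50.2 kcal/mol in electronic energy above the complex of the two partners at B3LYP-D3(BJ)/def2-SVP in the gas phase. A second level on the same geometry yields a barrier of 58.9 kcal/mol in electronic energy above the complex of the two partners at ωB97M-V/def2-TZVP//B3LYP-D3(BJ)/def2-SVP in the gas phase. On the height, then, the blind forecast of 45.0 kcal/mol for the barrier in electronic energy above the complex of the two partners at B3LYP-D3(BJ)/def2-SVP in the gas phase was 5.2 kcal/mol too low.

Where on the path does that top lie? The transition state comes at 29% of the stretch of the path in which the bonds change. As to its character, the blind forecast that the transition state would be late does not hold: judged by how far the bond changes have come, the transition state is central.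

Does the hydrogen leave one carbon as it arrives at the other? Along the path H1-C1 and C4-H1 change together. And the heavy atoms? Along the path C7-C9 changes before C9-N2. For hydrogen against amide bond: the blind forecast that C4-H1 would change before C9-N2 along the path holds: along the path C9-N2 lags behind C4-H1.

What remains to be done past the top? The bond to watch now is the one between the formyl carbon and the nitrogen, next to the new carbon-carbon bond: 75% into the stretch of the path in which the bonds change, the electronic energy at B3LYP-D3(BJ)/def2-SVP in the gas phase stands at 33.0 kcal/mol above the complex of the two partners; C4-H1 is 1.10 Å long (bond order 0.95), C7-C9 is 1.59 Å long (0.91), H1-C1 is 2.17 Å long (0.02), C9-N2 is 1.84 Å long (0.42).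

Is there any pause along the way? The blind forecast that the path would run in one stage holds: the path runs in one stage.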